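Notes to self on this one. The forecaster saw the structures, the bonds that change, the level, the medium and the question; it saw no number of the calculation.

The step as drawn: `CC(=O)[C@@H:3]([C:1](C)=[O:5])[SiH3:7]>>CC(=O)/[CH:3]=[C:1](\C)[O:5][SiH3:7]`. The step drawn here, read from left to right, is a 1,3-shift of a silyl group from carbon to oxygen.

Read the left side: C3 carries a hydrogen, the silyl group with Si7 and two acetyl groups, and C1 with O5 is the carbonyl of one of those acetyl groups. Read the right side: Si7 now sits on O5, C3 keeps its hydrogen and the other acetyl group, and C3 and C1 share a double bond. So Si7-O5 forms and Si7-C3 breaks. In the same step C3-C1 rises to a double bond and C1-O5 drops to a single bond. The methyl group on C1 stays where it was.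

The forecaster pictured silicon becoming five-coordinate at the transition state. It reasoned that the new silicon-oxygen bond would be much stronger than the silicon-carbon bond being lost. It thought the acute angles at silicon and at C1 would still cost energy. The forecaster pictured a carbanion developing at C3 and passing into the pi system of C1 and O5. It expected the second acetyl group to stabilise that charge by conjugation. That conjugation should lower the barrier. From these considerations the forecaster inferred a figure for the barrier. The forecaster expected Si7-C3 to be stretched well beyond its normal length at the transition state. It expected Si7-O5 to be fairly short already, since the strong new bond should form readily. The transition state should then sit near the middle of the path, with both bonds substantially engaged.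

Now the calculation, and its convention: what follows is free energy (harmonic, 1 M) at ωB97M-V/def2-TZVP on geometries from B3LYP-D3(BJ)/def2-SVP in the gas phase wherever nothing else is named, with each barrier counted from the minimum at the reactant end of the path. In the calculation, with the saddle point and the minima on both sides kept as optimised at B3LYP-D3(BJ)/def2-SVP, the barrier in free energy (harmonic, 1 M) above the minimum at the reactant end of the path in the gas phase comes to 23.1 kcal/mol at B3LYP-D3(BJ)/def2-SVP, 21.7 kcal/mol at B3LYP/6-31G(d), 22.7 kcal/mol at B3LYP-D3(BJ)/6-31G(d), 21.9 kcal/mol at PBE0-D3(BJ)/def2-SVP and 21.1 kcal/mol at ωB97M-V/def2-TZVP. The blind forecast of 28.0 kcal/mol for the barrier in free energy (harmonic, 1 M) above the minimum at the reactant end of the path at ωB97M-V/def2-TZVP//B3LYP-D3(BJ)/def2-SVP in the gas phase lies 6.9 kcal/mol over the calculated value. Over the whole step the calculation finds a reaction energy of -11.3 kcal/mol in free energy (harmonic, 1 M) between the minima at the two ends of the path at ωB97M-V/def2-TZVP//B3LYP-D3(BJ)/def2-SVP in the gas phase.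

A check on the medium comes next. Going from the gas phase to the SMD (solvation model based on density) continuum model of acetonitrile at B3LYP-D3(BJ)/def2-SVP, in electronic energy, moves the barrier, counted from the reactant at its lowest located minimum, by 0.6 kcal/mol, which counts as about the same. Going from the gas phase to the SMD (solvation model based on density) continuum model of toluene at B3LYP-D3(BJ)/def2-SVP, in electronic energy, moves the barrier, counted from the reactant at its lowest located minimum, by 0.4 kcal/mol, which counts as about the same.

Then the shape of the path: the path has a single stage, and the saddle point has a single imaginary frequency of 400i cm-1. Of the stretching of the two forming and breaking bonds in the imaginary mode, Si7-C3 makes up 65%.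

On the carbon side the geometry runs from Si7-C3 measuring 1.93 Å at the reactant end of the path to Si7-C3 measuring 2.28 Å at the transition state. The forecast of 2.40 Å for Si7-C3 is 0.12 Å longer than the calculated value and counts as a hit. On the oxygen side the optimised structures have Si7-O5 measuring 1.69 Å at the product end of the path and Si7-O5 measuring 1.94 Å at the transition state. The forecast of 1.92 Å for Si7-O5 is 0.02 Å shorter than the calculated value and counts as a hit.

One more convention before the electronic side of things: the charges are IAO charges and the bond orders are of Wiberg's kind, in the IAO basis, at B3LYP-D3(BJ)/def2-SVP. The saddle point has an Si7-O5 bond order of 0.44 at the transition state and an Si7-C3 bond order of 0.39. The carbon-carbon and carbon-oxygen links of the skeleton show a C3-C1 bond order of 1.24 and a C1-O5 bond order of 1.45. Si7-O5 has made 56% of its change in bond order, and Si7-C3 has made 54% of its change in bond order. On average the two forming and breaking bonds stand at 55% of their change in bond order, with a synchronicity of 0.99 at the transition state. The blind forecast that the transition state would be central holds: the transition state is central.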